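In `[H]/[N:9]=[C:4](/C)C=C.[H]/N=[C:3](\C)[NH2:6]>>[H]/N=[C:3](\C)[C:4](C)(C=C)[NH:9][NH2:6]`, the bonds to be made are C3-C4 and N6-N9, and the bond to be broken is C3-N6. This step is classed by the bonds that change in it: a carbon-carbon bond forms, a nitrogen-nitrogen bond forms, a carbon-nitrogen bond breaks and a carbon-nitrogen double bond becomes a single bond; the other members are steps that start from two molecules, taken from a public data set and computed anew, that share this pattern. Of a structure only the changing bonds, and which of them have an atom in common, decide on membership; 10 non-hydrogen atoms is the largest member's size. One reactant, `[H]/[N:9]=[C:4](/C)C=C`, is an imine: N9 carries one hydrogen and is double-bonded to C4, and C4 also bears a methyl group and a vinyl group. The other, `[H]/N=[C:3](\C)[NH2:6]`, is an amidine: C3 bears a methyl group, the amino nitrogen N6 with its two hydrogens, and a further nitrogen, double-bonded to C3 and carrying one hydrogen. Both molecules are neutral as drawn. C4 and C3 are the two carbons that meet, and each brings its nitrogen: N9 at C4, N6 at C3. At the saddle point the reacting atoms form a ring of four atoms, running C3, C4, N9, N6 and back to C3. C4-N9 drops to a single bond. The product, `[H]/N=[C:3](\C)[C:4](C)(C=C)[NH:9][NH2:6]`, is one open chain. New in it are the C3-C4 bond, which joins the two carbon skeletons, and the N6-N9 bond, which makes a hydrazine unit. C4 now bears four groups: C3, N9, the methyl group and the vinyl group. N9 bears N6 and one hydrogen, and N6 ends the chain as an amino group with two hydrogens. C3 bears C4 in place of N6. On geometries from B3LYP-D3(BJ)/def2-SVP throughout: electronic energies in the gas phase, with barriers from the separated molecules. 79.3 kcal/mol at B3LYP-D3(BJ)/def2-SVP, 86.6 kcal/mol at ωB97M-V/def2-TZVP: this step's barrier moves by +7.3 kcal/mol between the two. That move has a median of +6.7 kcal/mol in its class (44 steps computed alike) and runs from +4.8 kcal/mol to +9.7 kcal/mol in eight of ten: this step lies inside that span. The barrier at ωB97M-V/def2-TZVP of a next step computed alike is estimated by its barrier at B3LYP-D3(BJ)/def2-SVP with the class's median added, give or take 3.0 kcal/mol: in the class itself that held for eight of ten or more of the steps. If nothing is added, this step's barrier at B3LYP-D3(BJ)/def2-SVP is 7.3 kcal/mol off the one at ωB97M-V/def2-TZVP; the sum with the median, 86.0 kcal/mol, is 0.6 kcal/mol off, within the allowance. This step is one of the 44 steps counted.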